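`C[N+:3](=[CH2:7])[N-:1]C(=O)C(F)(F)F.CO[C:6](C)=[CH2:2]`

How high is the barrier for this ring closure when the group on C6 is methoxy, and how high when it is hydroxymethyl?

Structures before anything else. The methoxy member runs as `C[N+:3](=[CH2:7])[N-:1]C(=O)C(F)(F)F.CO[C:6](C)=[CH2:2]>>CO[C@@:6]1(C)[CH2:7][N:3](C)[N:1](C(=O)C(F)(F)F)[CH2:2]1`. The dipole `[CH2:7]=[N+:3](C)[N-:1]C(=O)C(F)(F)F` is the same in both members: N3 carries a methyl group and the methylene C7, and N1 carries the trifluoroacetyl group. The alkene partner is `[CH2:2]=[C:6](C)OC` in the methoxy member and `[CH2:2]=[C:6](C)CO` in the hydroxymethyl member. In each alkene C2 is a methylene end, and C6 bears a methyl group plus the group that varies.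

Two bonds form, C7-C6 and N1-C2, and N1, N3, C7, C6 and C2 end up in one ring. C7-N3 drops to a single bond, and so does C6-C2.

So the change sits right on C6, an atom that gains a bond. In the methoxy member the oxygen is bonded directly to C6. In the hydroxymethyl member a methylene stands between C6 and the oxygen.

What does that swap do to the barrier? And at the transition state, how far has C7-C6, the bond at the changed atom, come in each member? What about N1-C2, at the other alkene carbon?

Energies need a convention: unless something else is named, barriers are counted from the separated molecules and given in electronic energy, in the gas phase, at ωB97M-V/def2-TZVP//B3LYP-D3(BJ)/def2-SVP. In the calculation, from the methoxy member to the hydroxymethyl member the barrier in electronic energy above the separated molecules at ωB97M-V/def2-TZVP//B3LYP-D3(BJ)/def2-SVP in the gas phase goes down by 5.9 kcal/mol, from 20.2 kcal/mol to 14.3 kcal/mol.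

Now the two transition states, where bond orders come in. Bond orders are Wiberg bond orders in the IAO basis, at B3LYP-D3(BJ)/def2-SVP. As for the position along the path, the transition state is early in both members. Asking of C7-C6 and then of N1-C2 how far each has come, the two members are about the same in the mean share of their change in bond order that the two forming bonds have made, the share of its change in bond order that C7-C6 has made, the share of its change in bond order that N1-C2 has made and the synchronicity, all at the transition state.

Where does the step end? The reaction energy in electronic energy between the separate, relaxed molecules of the two sides at ωB97M-V/def2-TZVP//B3LYP-D3(BJ)/def2-SVP in the gas phase for the methoxy member, -39.6 kcal/mol, is higher than that for the hydroxymethyl member, -44.7 kcal/mol.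

The two barriers again, now from the method used for the geometries: the barrier in electronic energy above the separated molecules at B3LYP-D3(BJ)/def2-SVP in the gas phase for the methoxy member, 13.2 kcal/mol, is higher than that for the hydroxymethyl member, 6.0 kcal/mol.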